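Let us start with what is on the board. On the left we have `C/[CH:3]=[CH:7]/[CH:2]=[CH:8]/C`: four carbons in a row, C3, C7, C2 and C8, with one double bond at C3-C7 and another at C2-C8, both drawn trans. Each end carbon, C3 and C8, carries one methyl group, and the two middle carbons, C7 and C2, carry hydrogen alone. On the right we have `Fc1cc(F)cc([CH:6]=[O:4])c1`. Here C6 is doubly bonded to O4, carries one hydrogen, and sits directly on a benzene ring with two fluorine atoms, each meta to C6. O4 has no other group on it.

Now we draw the reaction: `C/[CH:3]=[CH:7]/[CH:2]=[CH:8]/C.Fc1cc(F)cc([CH:6]=[O:4])c1>>C[C@H:3]1[CH:7]=[CH:2][C@@H:8](C)[O:4][C@@H:6]1c1cc(F)cc(F)c1`. C3-C6 forms and C8-O4 forms. C7-C2 rises to a double bond, and C3-C7, C2-C8 and C6-O4 each drop to a single bond. A six-membered ring closes around one oxygen. In that drawn ring the methyl on C3 and the aryl ring on C6 stand on neighbouring atoms, and the other methyl stands on C8, beside O4.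

Both paths make these same bonds, and they go by two names, exo and endo. The exo path leads to `C[C@@H:8]1[CH:2]=[CH:7][C@H:3](C)[C@@H:6](c2cc(F)cc(F)c2)[O:4]1`, and the endo path leads to `C[C@@H:8]1[CH:2]=[CH:7][C@H:3](C)[C@H:6](c2cc(F)cc(F)c2)[O:4]1`. Comparing the two drawings, we see that they differ in the configuration at C6 and at no other centre.

Before any energy goes up, let us follow what a forecaster would make of this drawing. The forecaster reasoned that the methyl on C3 would be the decisive complication. The forecaster reasoned that the endo path would place the aryl ring on C6 close to that methyl. It reasoned that the exo path would set the two groups trans and relieve that contact. The forecaster thought that attraction between the aryl ring and the diene should offset part of this on the endo path. The forecaster expected that the exo path would have the lower barrier, and it expected that a gap would remain between the two paths after that offset.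

Energies are given in electronic energy at ωB97M-V/def2-TZVP//B3LYP-D3(BJ)/def2-SVP in the gas phase and a barrier is counted from the separated molecules, unless something else is named. The blind forecast that the exo path would have the lower barrier does not hold: the barrier in electronic energy above the separated molecules at ωB97M-V/def2-TZVP//B3LYP-D3(BJ)/def2-SVP in the gas phase on the endo path, 20.5 kcal/mol, is lower than that on the exo path, 23.1 kcal/mol. As for the size of the separation, the blind forecast of 1.8 kcal/mol for the gap by which the exo path would lie below the other, both barriers taken in electronic energy above the separated molecules at ωB97M-V/def2-TZVP//B3LYP-D3(BJ)/def2-SVP in the gas phase, came out 4.4 kcal/mol too large.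

Let us write the ranking of the two paths on the board. The endo path is favoured over the exo path, of the paths computed. In the calculation, the barrier in electronic energy above the separated molecules at ωB97M-V/def2-TZVP//B3LYP-D3(BJ)/def2-SVP in the gas phase of the endo path lies 2.6 kcal/mol below that of the exo path.

Now we look at the saddle points themselves, each with its ring of six atoms: C3, C6, O4, C8, C2 and C7. By bond order is meant the Wiberg bond order in the IAO basis, by charge the IAO charge, at B3LYP-D3(BJ)/def2-SVP. We begin with where each saddle point stands along its path. The transition state is central in both paths. Then we take the two new bonds in turn, on the exo side: C3-C6 and C8-O4 are about equally far along at the exo transition state. We put the same question to the other saddle point, and at the endo transition state, C3-C6 and C8-O4 are about equally far along.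

What about the charges on the four atoms at the ends of the new bonds, and the progress of those bonds across the pair? The two paths are about the same in the mean share of their change in bond order that the two forming bonds have made, the charge on C3, the charge on C8, the charge on C6, the charge on O4 and the synchronicity, all at the transition state.

Next we go to the far end of each path, the two drawn products with their different configurations at C6. The reaction energy in electronic energy between the separate, relaxed molecules of the two sides at ωB97M-V/def2-TZVP//B3LYP-D3(BJ)/def2-SVP in the gas phase on the endo path, -26.1 kcal/mol, is lower than that on the exo path, -24.9 kcal/mol.

One more pair of barrier heights goes on the board, beside the first pair. The barrier in electronic energy above the separated molecules at B3LYP-D3(BJ)/def2-SVP in the gas phase on the exo path, 18.2 kcal/mol, is higher than that on the endo path, 16.0 kcal/mol.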